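`[H]/N=[C:5](\[CH:4]=C)[CH2:8][C:9](=O)N=C`

The ring in which the bonds change holds four reacting atoms at the saddle point, C4, C5, C8 and C9, in the reaction `[H]/N=[C:5](\[CH:4]=C)[CH2:8][C:9](=O)N=C>>N=[C:5]=[CH2:8].C=N[C:9](=O)[CH:4]=C`. What changes in this step is this: a carbon-carbon bond forms, two carbon-carbon bonds break and a carbon-carbon single bond becomes a double bond; the class of this step holds steps that start from one molecule, taken from two public data sets and computed anew, that share one pattern of such changes with it. In the steps of one class the same bonds change and the same ones share an atom; the members have at most 10 non-hydrogen atoms.

The reactant `[H]/N=[C:5](\[CH:4]=C)[CH2:8][C:9](=O)N=C` is a single open chain. C5 is an imine carbon: a double bond joins it to a nitrogen that bears one hydrogen, and its two single bonds run to C4 and C8. C4 is the inner carbon of a vinyl group and carries one hydrogen beside its terminal methylene carbon. C8 is a methylene carbon between C5 and C9. C9 is a carbonyl carbon; beside its oxygen it bears a nitrogen, and that nitrogen is doubly bonded to a terminal methylene carbon. The new bond C4-C9 forms between the vinyl carbon and the carbonyl carbon. C8-C9 breaks, C4-C5 breaks, and C5-C8 rises to a double bond. One molecule gives two. In `[CH2:8]=[C:5]=N`, C5 now bears a double bond to the nitrogen and a double bond to C8, and C8 is a terminal methylene carbon. In `C=[CH:4][C:9](=O)N=C`, the carbonyl carbon C9 now bears the vinyl group through C4.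

In this class one molecule passes through the saddle point; its barriers here are measured from the minimum at the reactant end of the path, at B3LYP-D3(BJ)/def2-SVP, on that level's own geometries and harmonic frequencies, the gas ideal at 1 atm, 298.15 K. A free energy of activation holds more than the electronic barrier: the changes in zero-point energy and thermal enthalpy, and the entropy change times minus the temperature. A correction of -0.7 kcal/mol leads from this step's barrier of 82.4 kcal/mol in electronic energy to 81.7 kcal/mol in free energy. -2.1 kcal/mol is the median correction over 406 of the class's steps, and -3.5 kcal/mol to -1.0 kcal/mol holds four in five of them; the step told here lies over that range. With only the electronic barrier of a further step in hand: take off 2.1 kcal/mol, keep 1.4 kcal/mol as margin; at least four of five counted steps lay inside. 82.4 kcal/mol less 2.1 kcal/mol leaves 80.3 kcal/mol; computed: 81.7 kcal/mol; the gap, 1.4 kcal/mol, lies inside the margin; the margin is the longer of that range's two sides from the median, so a step beyond the end nearer the median can still lie inside it.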